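The forecaster reasoned, on seeing a furan ring beside an alkene with two cyano groups, that the ring would supply four carbons and the alkene two. Let us put the same drawing on the board before we follow that thought. We have `CC(=O)N[c:5]1o[cH:3][cH:7][cH:1]1` and `N#C/[CH:9]=[CH:2]\C#N`, and they end as `CC(=O)N[C@@:5]12O[C@@H:3]([CH:7]=[CH:1]1)[C@@H:2](C#N)[C@H:9]2C#N`. For names, partner A is `CC(=O)N[c:5]1[cH:1][cH:7][cH:3]o1`, which bears C1, C3, C5 and C7, and partner B is `N#C/[CH:9]=[CH:2]\C#N`, which bears C2 and C9. C5 carries the acetamido nitrogen and sits next to the ring oxygen. C3 sits on the other side of that oxygen and carries only a hydrogen. C5-C9 forms and C3-C2 forms, so a new ring closes across the furan, with the oxygen left as a bridge. In the drawing C1-C7 rises to a double bond, while C9-C2 drops to a single bond.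

Now the forecaster's chain of thought. It reasoned that the furan would be a reluctant partner, since the ring's special stabilisation should have to be given up on the way. The forecaster thought that the acetamido group would push electron density into the ring, and that the two cyano groups would deplete the alkene. The pairing should then be a favourable one in the forecaster's view. The forecaster argued that the nitrogen substituent would put the reactive density of the ring on C3 and not on C5. It therefore expected the bond at C3 to be short at the saddle point, and it expected the bond at C5 to stay long. For the energy, the forecaster thought the electronic part would be small, and it expected the cost of bringing two free molecules together to be added on top. The stabilisation to be given up should keep the barrier from being small, the forecaster judged. On the position of the saddle point, the forecaster reasoned that the forming bonds would still be long while the ring would already be disturbed, so it expected a central transition state.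

We turn to the calculation, geometry before energy. The reacting atoms form a ring of six atoms at the saddle point, in the endo arrangement, and the path runs in one stage. At the carbon with the nitrogen, the optimised structure has C5-C9 measuring 2.15 Å at the transition state. The forecast of 2.60 Å for C5-C9 is 0.45 Å longer than the calculated value. On the other side of the oxygen we find C3-C2 measuring 2.04 Å. For this second contact, the forecast of 2.15 Å for C3-C2 is 0.11 Å longer than the calculated value and counts as a hit.

How far have the two new bonds come? A word on definitions before we answer: the charges are IAO charges and the bond orders are of Wiberg's kind, in the IAO basis. Taking the two contacts one at a time, C5-C9 stands at 43% of its change in bond order at the transition state, and C3-C2 stands at 52% of its change in bond order. The calculation also assigns a synchronicity of 0.91 at the transition state. Electrons have moved between the molecules as well, and partner A has given up 0.27 e of charge at the transition state. As to where the saddle point lies, the blind forecast that the transition state would be central holds: the saddle point is central.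

What does it cost to get there? Our convention for what comes next: energies are given in free energy (harmonic, 1 atm) at B3LYP-D3(BJ)/def2-SVP in the gas phase, unless something else is named, and a barrier is counted from the separated molecules. We split the electronic part into pieces. Bending the furan takes 28.0 kcal/mol of electronic energy to distort partner A into its transition-state shape at B3LYP-D3(BJ)/def2-SVP in the gas phase. The alkene needs 15.1 kcal/mol of electronic energy to distort partner B into its transition-state shape at B3LYP-D3(BJ)/def2-SVP in the gas phase. Against these two costs stands an electronic interaction energy of -31.4 kcal/mol between the two distorted partners at the transition state at B3LYP-D3(BJ)/def2-SVP in the gas phase. What remains is an 11.6 kcal/mol barrier in electronic energy above the separated molecules at B3LYP-D3(BJ)/def2-SVP in the gas phase. With the thermal terms included, the computed climb is a 26.1 kcal/mol barrier in free energy (harmonic, 1 atm) above the separated molecules at B3LYP-D3(BJ)/def2-SVP in the gas phase. The blind forecast of 24.0 kcal/mol for the barrier in free energy (harmonic, 1 atm) above the separated molecules at B3LYP-D3(BJ)/def2-SVP in the gas phase lies 2.1 kcal/mol under the calculated value.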